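`CC(=O)[N:3]1[CH:6]=[CH:4][CH2:7]1`

Notes to self on this one. Read the drawing first. N3 sits in a four-membered ring and carries an acetyl group, so the nitrogen is bonded to the carbonyl carbon of that group as well as to C6 and C7. C6 and C4 are the two ring carbons that each bear one hydrogen, and the ring double bond joins them. C7 is the ring methylene, bonded to C4 and back to N3. The acetyl group stays on N3 on both sides of the arrow. The reaction as drawn: `CC(=O)[N:3]1[CH:6]=[CH:4][CH2:7]1>>CC(=O)/[N:3]=[CH:6]/[CH:4]=[CH2:7]`. The step drawn here, read from left to right, is a ring opening of N-acyl-2-azetines to N-acyl-1-azadienes.

Now what has to change. N3-C7 breaks. N3-C6 rises to a double bond, C4-C7 rises to a double bond, and C6-C4 drops to a single bond. So no ring is left on the right-hand side: a chain runs from the acetyl group through N3, C6 and C4 to a methylene end at C7.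

From the structures one would expect one concerted motion with no intermediate, the electrons of the breaking bond feeding into the new pi system. The forecaster reasoned that those electrons would pool partly on nitrogen in the transition state. It reasoned that the acetyl group could accept them. The barrier should then be moderate and lower than that of an all-carbon ring of the same kind. The forecaster argued that the breaking bond must stretch a fair way for the new pi bonds to develop, so the transition state should be central.

Now the path, from the reactant end. Unless something else is named, an energy here is an electronic energy at B3LYP-D3(BJ)/def2-SVP in the gas phase, and a barrier is counted from the minimum at the reactant end of the path. Bond orders are Wiberg bond orders in the IAO basis. Watch N3-C7 here: at 2% of the stretch of the path in which the bonds change the electronic energy at B3LYP-D3(BJ)/def2-SVP in the gas phase is 10.7 kcal/mol above the minimum at the reactant end of the path, with N3-C7 at 1.62 Å (bond order 0.91). Then N3-C7 again: at 50% of that stretch the energy is 35.4 kcal/mol, with N3-C7 at 2.01 Å (bond order 0.63). The point at 50% of that stretch is not the path's end: its energy stands 46.0 kcal/mol above the minimum at the product end of the path. The calculation gives a reaction energy of -10.6 kcal/mol in electronic energy between the minima at the two ends of the path at B3LYP-D3(BJ)/def2-SVP in the gas phase.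

Where does the transition state lie? The transition state lies at 56% of the stretch of the path in which the bonds change. The blind forecast that the transition state would be central holds: judged by how far the bond change has come at the transition state, 47% (under 40% early, over 60% late), the transition state is central; the per cent of the stretch says where it lies on the way, which is another measure.

How high is the climb to that transition state? The climb comes out as a barrier in electronic energy above the minimum at the reactant end of the path at ωB97M-V/def2-TZVP//B3LYP-D3(BJ)/def2-SVP in the gas phase that comes to 37.0 kcal/mol. The path's own profile carries a barrier in electronic energy above the minimum at the reactant end of the path at B3LYP-D3(BJ)/def2-SVP in the gas phase that comes to 35.8 kcal/mol. The blind forecast of 27.0 kcal/mol for the barrier in electronic energy above the minimum at the reactant end of the path at B3LYP-D3(BJ)/def2-SVP in the gas phase was 8.8 kcal/mol too low.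

Last, the shape of the path. The blind forecast that the path would run in one stage holds: the path runs in one stage.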